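What sits on the ring? The reactant `CO[C@@H:9]1[CH:4]=[C:7](c2ccccn2)[C:1]1=O` is a cyclobutenone, a ring of four carbon atoms that holds one carbonyl group and one carbon-carbon double bond. C9 is the one saturated ring atom: it bears a methoxy group and a hydrogen, and it is the stereocentre of the molecule. C1 is the carbonyl carbon, and it stands between C9 and C7. C7 bears a six-membered ring with one nitrogen atom, joined through the carbon beside that nitrogen. C4 bears one hydrogen and links C7 to C9.

What does the reaction make of this ring? The reaction as drawn is `CO[C@@H:9]1[CH:4]=[C:7](c2ccccn2)[C:1]1=O>>CO/[CH:9]=[CH:4]/[C:7](c1ccccn1)=[C:1]=O`. The ring opens between the carbonyl carbon and the carbon that bears the methoxy group.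

Which bonds change? C1-C9 breaks. C1-C7 rises to a double bond, and C1 keeps its oxygen, so C7, C1 and that oxygen make up a ketene. C4-C9 rises to a double bond. C7-C4 drops to a single bond. Of the four bonds that change, one breaks and none forms; the three others change their order.

What stands at the end of the path? The product is an open chain. The methoxy group sits on C9, which is now a doubly bonded carbon and no stereocentre. The double bond between C9 and C4 is drawn trans. C7 carries the nitrogen-containing ring and is the inner carbon of the ketene's carbon-carbon double bond. No bond of the nitrogen-containing ring or of the methoxy group changes.

How high is the barrier to this ring opening?

Energies are electronic, at B3LYP-D3(BJ)/def2-SVP; the barrier is counted from the minimum at the reactant end of the path; each number in a solvent rests on single points at the gas-phase geometries and is set against the gas phase; 0.5 kcal/mol or less counts as about the same. The calculation finds a barrier of 20.7 kcal/mol in the gas phase. For acetonitrile, the conductor-like model raises the barrier by 0.4 kcal/mol; SMD raises it by 0.7 kcal/mol: the first counts as about the same as in the gas phase. For toluene, the conductor-like model raises the barrier by 0.2 kcal/mol; SMD raises it by 0.6 kcal/mol: the first counts as about the same as in the gas phase. Between the two solvents in the conductor-like model the barrier differs by 0.2 kcal/mol, which counts as about the same.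

By charge is meant the IAO charge. The labelled atoms are C1, the carbonyl carbon; C7, which bears the nitrogen-containing ring; C4, which bears one hydrogen; and C9, which bears the methoxy group; at them C1-C9 breaks, C1-C7 rises to a double bond, C4-C9 rises to a double bond and C7-C4 drops to a single bond. Signs aside, the labelled atoms bear about as much charge at the transition state as at the reactant end of the path. Of every 100 steps computed alike whose labelled atoms bear about as much charge, signs aside, at the transition state, acetonitrile in the conductor-like model lowers the barrier in 48, leaves it about the same in 35 and raises it in 17: this step is one of the 35 with about the same barrier; in SMD acetonitrile raises this step's barrier.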